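`C[O:2][CH:3](N)[CH2:5][OH:1]`

Which of C3-O1, C5-O2, C3-O2 and C5-O1 have to be made, and which broken, in `C[O:2][CH:3](N)[CH2:5][OH:1]>>C[O:2][CH2:5][CH:3](N)[OH:1]`? In this step, as in every member of its class, two carbon-oxygen bonds form and two carbon-oxygen bonds break; the members are steps that start from one molecule, all from two public data sets and recomputed here. In the steps of one class the same bonds change and the same ones share an atom; the members have at most 9 non-hydrogen atoms.

Read the reactant with me, one atom at a time. You have a neutral molecule built on two bonded carbons, C3 and C5. What does C3 carry? It bears a methoxy group through O2, an amino group and one hydrogen. And C5? That is a methylene carbon with two hydrogens, and it bears a hydroxyl group through O1. Where is the methyl carbon? It is bonded to O2, and that makes O2 an oxygen between two carbons, while O1 has one carbon and one hydrogen.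

Now take the changes oxygen by oxygen. What happens at O1? C5-O1 breaks and C3-O1 forms. What happens at O2? C3-O2 breaks and C5-O2 forms. Each of the four atoms C3, C5, O1 and O2 stands in two of the changing bonds, and at the saddle point these reacting atoms form a ring of four atoms. What is new in the product? C3 now bears the hydroxyl group and the amino group, and C5 now bears the methoxy group. The drawing shows no formal charge on either side.

B3LYP-D3(BJ)/def2-SVP for energies, geometries and harmonic frequencies alike, an ideal gas at 298.15 K and 1 atm; in this class one molecule passes through the saddle point, and barriers count from the minimum at the reactant end of the path. Zero-point energy, thermal enthalpy and entropy all change on the way up; the first two changes, and minus the temperature times the third, make the electronic barrier a free energy of activation. -4.8 kcal/mol: that is the correction of this step, whose barrier is 79.4 kcal/mol in electronic energy and 74.6 kcal/mol in free energy. The entropy term alone comes to -1.2 kcal/mol: a single molecule keeps its translation and nearly all its rotation on the way to the saddle point. Over 127 counted steps of the class: a median correction of -3.5 kcal/mol, -4.9 kcal/mol to -2.6 kcal/mol for four in five; this step's correction lies inside that range. On a further step of the class take 3.5 kcal/mol off the electronic barrier and keep a margin of 1.4 kcal/mol: that held in at least four of five counted steps. Checked on this step itself: 75.9 kcal/mol from the rule, 74.6 kcal/mol from the calculation, a distance of 1.3 kcal/mol, inside the margin.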